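On the left of `Cl[C:4]1=[CH:9]C[CH:6]=[CH:5]1.C[C:7](c1ncco1)=[S:2]>>C[C@:7]1(c2ncco2)[C@@H:6]2C[C@@H:9]([C:4](Cl)=[CH:5]2)[S:2]1` stand two molecules. In the five-membered ring, chlorine sits on C4, which is bonded directly to the reacting carbon C9. The other reacting carbon, C6, bears hydrogen, and the methylene group of the ring links C6 to C9. In the partner, C7 carries a methyl group and a five-membered ring with one nitrogen and one oxygen, and C7 is double-bonded to the sulfur S2.

Two bonds form, C6-C7 and C9-S2. C7-S2 drops to a single bond, as do C4-C9 and C6-C5, and C5-C4 rises to a double bond. The calculated saddle point is endo, and its reacting atoms form a ring of six atoms.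

The step drawn here, read from left to right, is a hetero-Diels-Alder reaction of a diene with a thiocarbonyl compound.

How high is the barrier of this step? And how does its number depend on the kind of energy and on the starting point of the count?

The setting, unless another is named: electronic energy, ωB97M-V/def2-TZVP//B3LYP-D3(BJ)/def2-SVP, the gas phase, with a barrier measured from the separated molecules. The calculation finds a 6.3 kcal/mol barrier above the separated molecules, in electronic energy at ωB97M-V/def2-TZVP//B3LYP-D3(BJ)/def2-SVP in the gas phase.

What do the vibrations contribute? Zero-point energy is the vibrational energy that a molecule keeps even in its lowest state. With this term, the saddle point stands at a 7.8 kcal/mol barrier above the separated molecules, in electronic energy with zero-point energy at ωB97M-V/def2-TZVP//B3LYP-D3(BJ)/def2-SVP in the gas phase.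

Enthalpy comes next, and its count is a 7.3 kcal/mol barrier above the separated molecules, in enthalpy at ωB97M-V/def2-TZVP//B3LYP-D3(BJ)/def2-SVP in the gas phase.

And free energy? The harmonic treatment brings a 21.4 kcal/mol barrier above the separated molecules, in free energy (harmonic, 1 atm) at ωB97M-V/def2-TZVP//B3LYP-D3(BJ)/def2-SVP in the gas phase. With the low modes after Grimme, the value is a 22.0 kcal/mol barrier above the separated molecules, in free energy (low modes after Grimme, 1 atm) at ωB97M-V/def2-TZVP//B3LYP-D3(BJ)/def2-SVP in the gas phase. A change of standard state gives a 19.5 kcal/mol barrier above the separated molecules, in free energy (harmonic, 1 M) at ωB97M-V/def2-TZVP//B3LYP-D3(BJ)/def2-SVP in the gas phase in the harmonic treatment and a 20.1 kcal/mol barrier above the separated molecules, in free energy (low modes after Grimme, 1 M) at ωB97M-V/def2-TZVP//B3LYP-D3(BJ)/def2-SVP in the gas phase with the low modes after Grimme.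

From where is the barrier counted? So far the zero has been the separated molecules. A second zero yields a 12.7 kcal/mol barrier above the complex of the two partners, in electronic energy at ωB97M-V/def2-TZVP//B3LYP-D3(BJ)/def2-SVP in the gas phase. In free energy, this zero brings a 16.3 kcal/mol barrier above the complex of the two partners, in free energy (harmonic, 1 M) at ωB97M-V/def2-TZVP//B3LYP-D3(BJ)/def2-SVP in the gas phase.

How far apart do the two zeros lie? Counted from the complex of the two partners the barrier in electronic energy at B3LYP-D3(BJ)/def2-SVP in the gas phase is 9.2 kcal/mol higher than counted from the separated molecules. One caution: in a basis of this size each partner borrows the other's basis functions once the two are close, which lowers the complex and the transition state by a few kcal/mol against the separated molecules (basis-set superposition).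

Where does the step lead? The step has a reaction energy of -14.4 kcal/mol between the minima at the two ends of the path, in electronic energy at B3LYP-D3(BJ)/def2-SVP in the gas phase. It also has a reaction energy of -21.6 kcal/mol between the minima at the two ends of the path, in electronic energy at ωB97M-V/def2-TZVP//B3LYP-D3(BJ)/def2-SVP in the gas phase.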